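In `CCC(=O)[N-:4][N+:1](C)=[CH2:2].Cl[C:9]#[CH:8]>>CCC(=O)[N:4]1[N:1](C)[CH2:2][CH:8]=[C:9]1Cl`, which bonds have to be made and broken? C2-C8 and N4-C9 have to be made, and none is broken. As drawn, from left to right, this step is a 1,3-dipolar cycloaddition of an azomethine imine to an alkyne. What does the left-hand molecule bring? In `CCC(=O)[N-:4][N+:1](C)=[CH2:2]`, you see N1 with the positive charge, a methyl group and a double bond to the methylene carbon C2, while N4 has the negative charge and a propanoyl group bonded through its carbonyl carbon. The partner is `Cl[C:9]#[CH:8]`, with a triple bond C8-C9; C9 bears the chlorine and C8 bears a hydrogen. Which end meets which? C2 takes C8, the end with the hydrogen, and N4 takes C9, the end with the chlorine. C2-N1 drops to a single bond, C8-C9 drops to a double bond, and the formal charges on N1 and N4 are gone. What do you get? The product `CCC(=O)[N:4]1[N:1](C)[CH2:2][CH:8]=[C:9]1Cl` has a new five-membered ring of N1, C2, C8, C9 and N4, in which C9 now bears both the chlorine and N4. Electronic energies in the gas phase, barriers from the separated molecules; both levels on geometries from B3LYP-D3(BJ)/def2-SVP. +3.2 kcal/mol: by so much this step's barrier moves from B3LYP-D3(BJ)/def2-SVP, 5.8 kcal/mol, to B3LYP-D3(BJ)/def2-TZVP, 9.0 kcal/mol. For that change the class's median is +3.3 kcal/mol over 54 steps computed alike; eight of ten lie between +2.9 kcal/mol and +4.3 kcal/mol; this step lies inside that span. What to allow for on a next step of this class computed alike: 1.0 kcal/mol around the barrier at B3LYP-D3(BJ)/def2-SVP with the class's median added, as in eight of ten or more of these steps. This step's own barriers, 5.8 kcal/mol at B3LYP-D3(BJ)/def2-SVP and 9.0 kcal/mol at B3LYP-D3(BJ)/def2-TZVP, differ by 3.2 kcal/mol; once the median is added the distance is 0.1 kcal/mol (the sum: 9.1 kcal/mol): within the allowance. The 54 steps counted include this step.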